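`O=[C:8]1[O:2][C@@H:6]2[CH:9]=[CH:5][C@@:3]1(F)[CH:11]=[C:1]2c1ncco1>>O=[C:8]=[O:2].F[c:3]1[cH:5][cH:9][cH:6][c:1](-c2ncco2)[cH:11]1`

`O=[C:8]1[O:2][C@@H:6]2[CH:9]=[CH:5][C@@:3]1(Cl)[CH:11]=[C:1]2c1ncco1>>O=[C:8]=[O:2].Cl[c:3]1[cH:5][cH:9][cH:6][c:1](-c2ncco2)[cH:11]1`

The two reactions drawn here belong to one class: read from left to right, each is a retro-Diels-Alder loss of carbon dioxide from the bicyclic adduct of a 2-pyrone and an alkyne.

A single atom distinguishes the two structures: C3 bears fluorine in the fluoro member and chlorine in the chloro member, and the rest of the drawing is identical. Each reactant is a bridged bicyclic lactone. Its carbocycle has six members, running C3, C5, C9, C6, C1, C11, with one double bond between C5 and C9 and another between C1 and C11. A bridge of two atoms, the carbonyl carbon C8 and the ring oxygen O2, spans the ring from C3 to C6. C3 is a bridgehead with no hydrogen, bonded to the halogen, C8, C5 and C11; C6, the other bridgehead, carries one hydrogen and O2. An oxazole ring stands on C1, joined through the carbon between its nitrogen and its oxygen. In both reactions two bonds break, C3-C8 and C6-O2, and no bond forms between atoms that were apart in the reactant. The halogen therefore sits directly on an atom that loses a bond, while the oxazole ring sits on C1, next to C6. The bridge leaves as carbon dioxide, in which O2-C8 rises to a double bond. The six-membered ring stays behind as a benzene ring, with the halogen on C3 and the oxazole ring on C1, both ring positions being bonded to C11.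

Two barriers that lie 1.0 kcal/mol or less apart count as too close to call; the geometries come from B3LYP-D3(BJ)/def2-SVP for both kinds of energy, the harmonic frequencies from the same level; either member's barrier starts from the reactant at its lowest located minimum; every barrier below is computed at B3LYP-D3(BJ)/def2-SVP in the gas phase; for the free energies every molecule counts as an ideal gas at 1 atm and 298.15 K.

In electronic energy one finds a barrier of 14.2 kcal/mol for the fluoro member and of 15.6 kcal/mol for the chloro member: the fluoro member has the lower barrier, by 1.4 kcal/mol.

The barriers in free energy are 12.3 kcal/mol for the fluoro member and 13.6 kcal/mol for the chloro member; between the two lies a gap of 1.3 kcal/mol, the fluoro member being the lower.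

Between electronic energy and free energy the two barriers move by -1.9 kcal/mol (the fluoro member) and -2.0 kcal/mol (the chloro member); taken as the chloro member's barrier less the fluoro member's, the gap is +1.4 kcal/mol in electronic energy and +1.3 kcal/mol in free energy, a move of 0.1 kcal/mol.

With 329 pairs of 247 reactions of this class counted, the same change of the kind of energy moves a barrier by 1.9 kcal/mol in the median and a pair's gap by 0.2 kcal/mol, sizes without sign; eight of ten gaps move by 0.4 kcal/mol or less; taken over the 129 pairs whose gap is called in electronic energy: the same order in free energy in 103, the other order in none, too close to call in 26; this pair is among those counted.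

With a further pair of the class in view, what the gap is in electronic energy serves as the estimate in free energy, and eight of ten stay within 0.4 kcal/mol of that; the barriers themselves move at least twice as far: 1.9 kcal/mol in the median against 0.2 kcal/mol; none of these numbers says how accurate the harmonic treatment is.

With 0.1 kcal/mol, the move of this pair's gap lies within the allowance of 0.4 kcal/mol; and the order stands: the lower barrier is the fluoro member's in electronic energy and in free energy.

How often such an estimate holds was counted on some computed cases of the class; for further cases it may hold less often.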